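Where on its path does the saddle point of this step lie, and where does that place the step among the others of its class?

At the reactant end of the path, before any bond has started to change, there is one neutral molecule, the sultine on the left of the reaction as drawn: `O=[S@@:4]1[CH2:8][C:2](c2ccc(Br)cc2)=[CH:5][CH2:9][O:6]1>>O=[S:4]=[O:6].Brc1ccc([C:2](=[CH2:8])[CH:5]=[CH2:9])cc1`. The step drawn here, read from left to right, is a retro-hetero-Diels-Alder loss of sulfur dioxide from a sultine to a diene.

The sultine is a six-membered ring, and going round it the atoms are S4, C8, C2, C5, C9 and O6. S4 is a stereocentre as drawn. It carries a doubly bonded oxygen outside the ring and is joined within the ring to C8 and to O6. O6 links S4 to C9. C8 and C9 are methylene carbons, each with two hydrogens. C2 and C5 are joined by the one carbon-carbon double bond of the ring, and C5 bears one hydrogen. C2 bears a para-bromophenyl group, and the bromine stands on that benzene ring, para to C2; it is no reacting atom. The methylene carbon C8 therefore lies next to the aryl-bearing carbon, and the methylene carbon C9 lies next to C5, on the side of the ring oxygen.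

Two bonds break, C8-S4 and C9-O6. These are the two ring bonds that tie the sulfur-oxygen unit to the carbon chain. S4 and O6 leave as sulfur dioxide, and the oxygen outside the ring becomes its second oxygen. O6-S4 rises to a double bond. The chain of C8, C2, C5 and C9 stays in one piece and becomes the diene. C8-C2 rises to a double bond, C5-C9 rises to a double bond, and C2-C5 drops to a single bond. Each bond that changes its order joins two atoms that are already bonded in the sultine. In the diene, C8 and C9 are the two methylene ends, C5 bears its hydrogen, and C2 bears the para-bromophenyl group on an inner carbon of the chain. At the transition state the reacting atoms form a ring of six atoms, and its shape is exo.

Energies are electronic, at B3LYP-D3(BJ)/def2-SVP in the gas phase, counted from the minimum at the reactant end of the path; how far a bond has come means the share made of its change in Wiberg bond order between the path's two ends. 18.5 kcal/mol up to the saddle point, +5.6 kcal/mol from end to end of the path. The saddle point in numbers: C8-S4 2.28 Å (bond order 0.43) and C9-O6 1.99 Å (bond order 0.38). The 63 steps of its class, computed alike, have a median of 56% for how far the two breaking bonds have come at the saddle point, and eight of ten lie between 52% and 57%; here it is 54% on the mean: this step lies inside that span. Up to a reaction energy of +7.4 kcal/mol, their median, these steps make up the less uphill half, with saddle points at a median of 54%; the other half at 56%: in this class the bonds have come less far at the saddle points of the less uphill steps; this step is of the less uphill half. Three classes, computed alike and ordered by their median reaction energies, each with that median and, behind it, the median of how far the bonds have come at its saddle points: a diimide reduction of an alkene, 229 steps: -71.4 kcal/mol, 21%; a 1,3-dipolar cycloaddition of a nitrone to an imine, 39 steps: -12.6 kcal/mol, 44%; this step's class, 63 steps: +7.4 kcal/mol, 56%. In this step's class the bonds have come within 4 points of the class's median in eight of ten or more of the steps: so much to allow for on a next step of the class; less far the less uphill that next step is.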